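How high is the barrier for this cobalt step? Let us begin with the drawing.

`[CoH:5]<-1(<-[C-]#[O+])(<-[CH2:6]=[CH:2]1CNCCCCNC)(<-[C-:4]#[O+])<-[P:1](c1ccccc1)(c1ccccc1)c1ccccc1>>[Co:5](<-[C-:4]#[O+])(<-[P:1](c1ccccc1)(c1ccccc1)c1ccccc1)([CH2:6][CH2:2]CNCCCCNC)<-[C-]#[O+]`

The change drawn is an insertion of an alkene into a cobalt-hydrogen bond that gives the linear alkyl. Arrows in the drawing mark atoms through which ligands lend electrons to the metal, and arrows from neighbouring carbons stand for one side-on hold. OrbMol v2 (a neural network potential) gave energies and coordinates; OrbMol v2 was fitted to ωB97M-V/def2-TZVPD, and a small network taught at that level on similar steps corrected geometries and energies alike. At the start Co5 carries triphenylphosphine and two carbon monoxide ligands. Besides those ligands, Co5 carries H5 and the side-on alkene C2-C6, and C2 bears an aminoalkyl chain that ends in a methylamino group. The alkene starts lined up with the bond from Co5 to H5. At the start P1 stands opposite H5 on Co5, and at the end it stands beside H5. C2-H5 forms, and Co5-H5 and Co5-C2 pass into an agostic contact. At the end H5 and C2 are held by Co5 in an agostic contact that is not drawn.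

The forecaster was given the drawing, the kind of step, the method and a note on the starting form, but no number. The forecaster reasoned that the electron-rich metal already held the alkene side-on and in line with the metal-hydrogen bond, leaving little reorganisation before H5 moved. It judged that strong donation from the phosphine loosened Co5-H5 and made H5 more hydridic, while the carbon monoxide ligands withdrew charge and kept the metal receptive. It expected a low barrier, slightly raised as H5 had to reach the substituted carbon C2, although the aminoalkyl chain stayed remote from the metal. It reasoned that the alkyl gained a strong Co5-C6 bond and a C2-H5 bond in exchange for the side-on hold and the metal-hydride bond, and that a contact from C2-H5 partly filled the open site, which pointed to a moderately downhill step. It expected an early saddle, with H5 still mostly on the metal, Co5-H5 stretched only slightly and C2-H5 still long.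

The zero is the starting minimum, in gas-phase electronic energy. The calculation returns a 1.9 kcal/mol barrier and 9.9 kcal/mol for the reverse step. The barrier belongs to a single starting conformer. On the barrier the forecaster offered 6.5 kcal/mol, which is 4.6 kcal/mol too high. Counted from the start, the final form is 8.0 kcal/mol lower. For the end minus the start the guess, -8.0 kcal/mol, equals what was computed.

Now follow the hydrogen. C2-H5 goes from 1.64 Å at the transition state to 1.16 Å in the product form. For C2-H5 in the transition state the forecast was 1.70 Å, 0.06 Å too long. In the reactant form Co5-H5 is 1.47 Å, at the saddle point 1.49 Å, in the product form 1.77 Å. The guess of 1.53 Å for Co5-H5 in the transition structure turned out 0.04 Å too long.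

The other bonds at the metal complete the picture. Co5-C2 goes from 2.20 Å in the reactant form to 2.13 Å in the transition structure and to 2.24 Å in the product form. Co5-C6 is 2.08 Å in the transition structure and 1.94 Å in the product form. C2-C6 stands at 1.40 Å in the transition structure, against 1.36 Å in the reactant form and 1.50 Å in the product form. Co5-C4 reads 1.77 Å at the saddle point, against 1.76 Å in the reactant form and 1.78 Å in the product form. The angle C6-Co5-H5 is 89° at the saddle point, and the angle Co5-H5-C2 is 86° at the transition state.

Keep the limits of this answer in view as well. The complex was computed as a singlet at all three points. The electronic energies include no zero-point energy, while a hydrogen moves in this step. One barrier of the step, forward or back, lies near the error of the method. Forms with the ligands rearranged were not computed. No other reactive group of the molecule was tested. The other steps of the cycle were left out. Which carbon ends on cobalt was set by the drawing and not found by the calculation.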